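What could the forecaster see, and what was hidden from it? It saw the reactant `NC1=[CH:4][N:6]2[C:9](N)=[N:5][C:2]12N`, the product `Nc1[cH:4][n:6][c:9](N)[n:5][c:2]1N`, and which bonds change. It saw no energy, no length and no bond order. The drawn structures tell this much: in the reactant two four-membered rings share the bond C2-N6, and C2 carries an amino group. In the product that bond is gone and the same atoms lie in one six-membered ring. C2-N6 breaks, and nothing new forms.

From there the forecaster reasoned toward a barrier. It reasoned that the opening of the bicycle to the flat ring should release a great deal of energy. It thought that a real barrier would remain all the same, because the allowed motion of the ring atoms could not be followed inside the cage. The forecaster argued that the amino group on C2 could feed electron density toward C2 as the bond stretches, and that the lone pair on N6 would steady the other end. The further amino groups were expected to help the partly delocalized transition structure as well, so the forecaster expected a barrier below that of an all-carbon cage without such groups. On the geometry the forecaster reasoned that the strong drive toward the product should let the shared bond stretch only part of the way across the final ring. It therefore expected an early transition state.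

What has to be known to begin with? The length of the bond that breaks, at the start and at the top. The calculation gives C2-N6 at 1.58 Å at the reactant end of the path, and then C2-N6 at 1.94 Å at the transition state. On that length: the forecast of 2.00 Å for C2-N6 was 0.06 Å too long, which counts as a hit. The stationary point at the top carries a single imaginary frequency of 519i cm-1.

A length alone does not say how much bond is left. What scale is used for that? Here the bond orders are of Wiberg's kind, in the IAO basis and the charges are IAO charges, at B3LYP-D3(BJ)/def2-SVP. On that scale the calculation gives a C2-N6 bond order of 0.45 at the transition state. The neighbouring bonds of the ring show a C2-N5 bond order of 1.04, a C4-N6 bond order of 1.03 and a C9-N6 bond order of 1.12. Does charge move as the bond opens? The calculation finds N6 with a charge of -0.35 e at the reactant end of the path and N6 with a charge of -0.50 e at the transition state. For the carbon end it finds C2 with a charge of 0.34 e at the reactant end of the path and C2 with a charge of 0.36 e at the transition state. How is the change spread over the path? According to the calculation, along the path the bonds change in one stage. How far along is the breaking bond at the top? By the calculation, C2-N6 has covered 49% of the way to its product bond order at the transition state. On the position of the saddle point: the blind forecast that the transition state would be early does not hold: the transition state is central.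

What remains is the energy, and an energy needs its convention named. In what follows, energies are given in electronic energy at ωB97M-V/def2-TZVP//B3LYP-D3(BJ)/def2-SVP in the gas phase, unless something else is named, and a barrier is counted from the minimum at the reactant end of the path. How much does the opening release? The calculation gives a reaction energy in electronic energy between the minima at the two ends of the path at ωB97M-V/def2-TZVP//B3LYP-D3(BJ)/def2-SVP in the gas phase that comes to -73.6 kcal/mol. How high is the climb to the top? The calculation gives a 9.1 kcal/mol barrier in electronic energy above the minimum at the reactant end of the path at ωB97M-V/def2-TZVP//B3LYP-D3(BJ)/def2-SVP in the gas phase. On that height: the blind forecast of 18.0 kcal/mol for the barrier in electronic energy above the minimum at the reactant end of the path at ωB97M-V/def2-TZVP//B3LYP-D3(BJ)/def2-SVP in the gas phase was 8.9 kcal/mol too high.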